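In `O=[CH:1][C@@:4]1(CO)[NH:6][CH2:2]1>>[O-][CH+:1][NH:6][C:4](CO)=[CH2:2]`, the bond N6-C1 forms, C2-N6 and C4-C1 break, C4-C2 rises to a double bond, and, as drawn, the bond from C1 to its oxygen drops to a single bond. Two bonds break and one forms, on atoms that all belong to one small corner of the molecule.

The reactant holds a three-membered ring of C2, C4 and N6. C4 also carries the aldehyde carbon C1 and a hydroxymethyl group, which gives it four neighbours and makes it a stereocentre as drawn. The product has no ring. N6 has two carbon neighbours on either side: C2 and C4 in the reactant, C1 and C4 in the product. C1 keeps its oxygen and its hydrogen, and it has N6 in place of C4. As drawn, C1 bears a formal positive charge and its oxygen a formal negative one. C2 is a methylene end on C4, and the hydroxymethyl group stays on C4.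

The drawings fix which atoms change partners. They leave open what the passage costs and where on the way the transition state stands. Along the path the bonds change in one stage.

For the path, energies are given in electronic energy at B3LYP-D3(BJ)/def2-SVP in the gas phase, unless something else is named, and a barrier is counted from the minimum at the reactant end of the path, and the bond orders are of Wiberg's kind, in the IAO basis. Look at the distance between N6 and C1, and at the bonds C2-N6 and C4-C1 beside it: at 1% of the stretch of the path in which the bonds change the electronic energy at B3LYP-D3(BJ)/def2-SVP in the gas phase is 23.9 kcal/mol above the minimum at the reactant end of the path, with N6-C1 at 2.20 Å (bond order 0.09), C2-N6 at 1.70 Å (0.91), C4-C1 at 1.49 Å (0.97).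

How high is the transition state? The path has a barrier in electronic energy above the minimum at the reactant end of the path at B3LYP-D3(BJ)/def2-SVP in the gas phase that comes to 75.5 kcal/mol. Beside it stands a barrier in electronic energy above the minimum at the reactant end of the path at ωB97M-V/def2-TZVP//B3LYP-D3(BJ)/def2-SVP in the gas phase that comes to 77.4 kcal/mol.

Where does the transition state lie? The transition state comes at 33% of the stretch of the path in which the bonds change.

How far have the forming and breaking bonds changed at that point, taken as a group? The three forming and breaking bonds have made 42% of their change in bond order at the transition state, on average: by that measure (under 40% early, over 60% late) it is central; where it lies on the way, in per cent of the stretch, is another measure.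

Now take the bond from C4 to the aldehyde carbon C1. At the transition state, C4-C1 is less advanced than N6-C1, and at the transition state, C4-C1 is less advanced than C2-N6.

Where do N6, C2 and C1 stand on the far side of the barrier, at the last point of the stretch? At 99% of the stretch of the path in which the bonds change the electronic energy at B3LYP-D3(BJ)/def2-SVP in the gas phase is 4.2 kcal/mol below the minimum at the reactant end of the path, with N6-C1 at 1.42 Å (bond order 1.05), C2-N6 at 2.42 Å (0.07), C4-C1 at 2.27 Å (0.03). The point at 99% of that stretch is not the path's end: its energy stands 17.9 kcal/mol above the minimum at the product end of the path. The step comes with a reaction energy in electronic energy between the minima at the two ends of the path at B3LYP-D3(BJ)/def2-SVP in the gas phase that comes to -22.1 kcal/mol.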